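Which bonds have to be made and broken in this step? You can read them off the reaction as drawn: `C[CH:7]([OH:6])[NH:2][CH:4]=O>>[H]/[N:2]=[CH:7]/C.O=[CH:4][OH:6]`. By its class are meant the steps of two public data sets, computed anew, that share its pattern of bonds formed, broken and changed in order between the same elements.

Now look at the left side. There is one molecule, `C[CH:7]([OH:6])[NH:2][CH:4]=O`, a formamide with a substituted nitrogen. Start at C7. What does it carry? A methyl group, a hydrogen, the hydroxyl oxygen O6 and the nitrogen N2. Go on to N2: it bears one hydrogen and links C7 to C4. And C4? That is the formyl carbon, with a hydrogen of its own and a doubly bonded oxygen. This oxygen has no label, and you will find it unchanged on the right side.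

What has to change, then? One bond forms, C4-O6, and two bonds break, N2-C4 and C7-O6. Check the hydrogens as well: O6 keeps its hydrogen, N2 keeps its hydrogen, and each of the two carbons keeps its own. The hydroxyl group therefore passes as a unit from C7 to C4, and the formyl carbon parts from the nitrogen in the same step. Which atoms are involved at the saddle point? C7, N2, C4 and O6: at the transition state these reacting atoms form a ring of four atoms.

What do you have on the right side? Two molecules. C7-N2 rises to a double bond, which gives the imine `[H]/[N:2]=[CH:7]/C`, where C7 now bears only its methyl group and hydrogen besides N2. The new C4-O6 bond gives formic acid, `O=[CH:4][OH:6]`, where C4 now bears a hydroxyl group in place of the nitrogen.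

Geometries from B3LYP-D3(BJ)/def2-SVP; on them electronic energies in the gas phase, barriers from the minimum at the reactant end of the path. At B3LYP/def2-SVP this step's barrier is 65.6 kcal/mol, at B3LYP-D3(BJ)/def2-SVP 65.4 kcal/mol: a move by -0.2 kcal/mol. Among the 143 steps of its class computed alike the median move is -0.3 kcal/mol; between -1.0 kcal/mol and +0.3 kcal/mol lie eight of ten: this step lies inside that span. A small median move, -0.3 kcal/mol: what counts on a next step of this class computed alike is the allowance, 0.7 kcal/mol around the barrier at B3LYP/def2-SVP with the median added: it held in eight of ten or more of these steps. For this step too the sum came within the allowance: 65.3 kcal/mol, 0.1 kcal/mol from its barrier at B3LYP-D3(BJ)/def2-SVP; with nothing added the two barriers lie 0.2 kcal/mol apart; this step is itself among the 143 steps counted.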